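The forecaster had before it the drawn structures, the list of bonds that change, and the name of the method and the medium; it had no geometry, no energy and no frequency from the calculation. The reactant is `C=[C:8]([C:1](N)=[O:3])[C:5](=C)C` and the product is `C=[C:8]=[C:1](N)[O:3][C:5](=C)C`. As drawn, C8 carries both the amide carbon C1 and the isopropenyl carbon C5, and O3 is the oxygen of the amide. In the step, C5-O3 forms and C8-C5 breaks. Between the drawn structures C1-C8 rises to a double bond, and C1-O3 drops to a single bond. The isopropenyl group is thereby handed from carbon to oxygen, and the reacting atoms C8, C1, O3 and C5 form a ring of four atoms at the transition state.

From this much the forecaster reasoned toward four quantities. The forecaster thought that the oxygen could use a lone pair to attack C5 while the bond to C8 gives way, and that the amino group on C1 should help. It reasoned that a four-centre migration of a vinylic carbon would nonetheless be poorly coupled, so a high barrier was expected. The forecaster judged the reactant to be the better-off side, since it was thought to keep its conjugated amide and diene while the product would have to carry cumulated double bonds. The forecaster inferred that the transition state should resemble the product. The breaking bond was expected to be considerably stretched, and the forming bond was expected to be fairly advanced and somewhat the shorter of the two. The forecaster concluded that the transition state would be late.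

The geometry of the optimised saddle point comes first. It is characterised by a single imaginary frequency of 690i cm-1, and the path runs in one stage. For the new bond to oxygen the optimised structure has a C5-O3 distance of 1.71 Å at the transition state, to be read against a C5-O3 distance of 1.39 Å at the product end of the path. The blind forecast of 1.95 Å for C5-O3 at the transition state came out 0.24 Å too long. The bond being given up starts from a C8-C5 distance of 1.49 Å at the reactant end of the path, and the saddle point shows a C8-C5 distance of 2.07 Å at the transition state. On this second length, the forecast of 2.05 Å for C8-C5 came out 0.02 Å too short, which counts as a hit.

How far the electronic reorganisation has come is a separate question from the distances, and a convention is needed for it: the charges are IAO charges and the bond orders are of Wiberg's kind, in the IAO basis, at B3LYP-D3(BJ)/def2-SVP. By that measure the saddle point has C5-O3 with a bond order of 0.56 at the transition state and C8-C5 with a bond order of 0.45. The two bonds that only change their order appear as C1-C8 with a bond order of 1.16 and C1-O3 with a bond order of 1.33. Expressed as progress, C5-O3 has made 58% of its change in bond order, and C8-C5 has made 56% of its change in bond order. The analysis also yields a synchronicity of 0.99 at the transition state. As to where the saddle point lies along the path, the blind forecast that the transition state would be late does not hold: the transition state is central.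

The energies remain. For these, what follows is electronic energy at M06-2X/def2-TZVP on geometries from B3LYP-D3(BJ)/def2-SVP in the gas phase wherever nothing else is named, with each barrier counted from the minimum at the reactant end of the path. Between the two minima the calculation finds a 45.6 kcal/mol reaction energy in electronic energy between the minima at the two ends of the path at M06-2X/def2-TZVP//B3LYP-D3(BJ)/def2-SVP in the gas phase. The climb to the four-membered saddle point comes out as a barrier of 94.5 kcal/mol in electronic energy above the minimum at the reactant end of the path at M06-2X/def2-TZVP//B3LYP-D3(BJ)/def2-SVP in the gas phase. The blind forecast of 47.0 kcal/mol for the barrier in electronic energy above the minimum at the reactant end of the path at M06-2X/def2-TZVP//B3LYP-D3(BJ)/def2-SVP in the gas phase came out 47.5 kcal/mol too low.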